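I begin with the drawing. `CS[C:9](=[S:6])[O:4][c:2]1ccccc1OC(C)C>>CS[C:9]([S:6][c:2]1ccccc1OC(C)C)=[O:4]` is the isopropoxy member. C2 is a ring carbon and holds O4. O4 is tied to C9, and C9 carries S6 by a double bond and also a methylthio group. The isopropoxy group stands on the ring carbon next to C2. The second member is `CS[C:9](=[S:6])[O:4][c:2]1ccccc1-c1ccc(Br)cc1>>CS[C:9]([S:6][c:2]1ccccc1-c1ccc(Br)cc1)=[O:4]`. There the 4-bromophenyl group stands on that same ring carbon. Everything else in the two drawings is alike.

Now the reacting atoms. C2-S6 forms and C2-O4 breaks in the same step. O4-C9 rises to a double bond, and C9-S6 drops to a single bond. The swapped group sits on neither C2, O4, C9 nor S6. It sits next to C2, one bond away from a reacting atom.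

I write down what is open. How high is each barrier? What does the swap do at C2? Where does each step end?

I take the barriers. Here the level is ωB97M-V/def2-TZVP//B3LYP-D3(BJ)/def2-SVP in the gas phase, energies are told in electronic energy and a barrier is measured from the reactant at its lowest located minimum, save where something else is named. The isopropoxy structure comes to a 43.5 kcal/mol barrier in electronic energy above the reactant at its lowest located minimum at ωB97M-V/def2-TZVP//B3LYP-D3(BJ)/def2-SVP in the gas phase for the isopropoxy member. The calculation gives the other structure a 42.5 kcal/mol barrier in electronic energy above the reactant at its lowest located minimum at ωB97M-V/def2-TZVP//B3LYP-D3(BJ)/def2-SVP in the gas phase for the 4-bromophenyl member. Side by side, the barrier in electronic energy above the reactant at its lowest located minimum at ωB97M-V/def2-TZVP//B3LYP-D3(BJ)/def2-SVP in the gas phase of the isopropoxy member lies 1.1 kcal/mol above that of the 4-bromophenyl member.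

Next, the two saddle points. The group stands next to C2. The bond to ask about now is C2-S6, then C2-O4. How long is each one, and what sits on O4 and S6? One convention for what comes: by bond order is meant the Wiberg bond order in the IAO basis, by charge the IAO charge, at B3LYP-D3(BJ)/def2-SVP. Setting the two structures beside each other, I find that the two members are about the same in the C2-S6 distance, the C2-O4 distance, the charge on O4 and the charge on S6, all at the transition state.

That leaves C2 itself, the atom beside the swapped group. What charge does it carry? The charge on C2 at the transition state of the 4-bromophenyl member, 0.16 e, is more positive than that at the transition state of the isopropoxy member, 0.13 e.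

Where does each saddle point stand on its path? The transition state is central in both members.

On to the products. Both have C9 double-bonded to O4 and S6 on the ring. The reaction energy in electronic energy between the reactant and the product, each at its lowest located minimum at ωB97M-V/def2-TZVP//B3LYP-D3(BJ)/def2-SVP in the gas phase for the 4-bromophenyl member, -13.8 kcal/mol, is higher than that for the isopropoxy member, -15.5 kcal/mol.

I turn to the barriers one more time. The barrier in electronic energy above the reactant at its lowest located minimum at B3LYP-D3(BJ)/def2-SVP in the gas phase for the isopropoxy member, 42.8 kcal/mol, is higher than that for the 4-bromophenyl member, 40.8 kcal/mol.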